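In `C1C[N+:3]([O-:6])=[CH:8]C1.CC1(C)CC(C)(C)[C:9]1=[S:4]>>CC1(C)CC(C)(C)[C:9]12[O:6][N:3]1CCC[C@H:8]1[S:4]2`, a hydrogen and a ring methylene group sit on C8, N3 carries O6 with its formal negative charge, and C9 lies between two ring carbons that each bear two methyl groups.

The step drawn here, read from left to right, is a 1,3-dipolar cycloaddition of a nitrone to a thiocarbonyl group.

The nitrone is a five-membered ring made up of N3, C8 and three methylene carbons. N3 carries the formal positive charge, and a double bond joins it to C8. The second molecule has a four-membered ring of carbon atoms: C9, the two carbons with their pairs of methyl groups, and one methylene group between those two. S4 stands on C9, joined to it by a double bond.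

The product side holds a single molecule with no formal charges. Two bonds form: C8-S4 joins the sulfur to the nitrone carbon, and O6-C9 joins the nitrone oxygen to the thiocarbonyl carbon. C8-N3 drops to a single bond, as does S4-C9. A new ring of five atoms closes, running through C9, O6, N3, C8 and S4. C9 now bears oxygen, sulfur and two ring carbons, and it is the spiro atom shared by the new ring and the four-membered ring. N3 and C8 are the two atoms that the new ring shares with the ring of the nitrone, giving a fused bicycle. C8 carries a hydrogen, a ring methylene group, N3 and S4, and the product is drawn with a defined configuration at this carbon.

Electronic energies in the gas phase are used throughout; the geometries come from B3LYP-D3(BJ)/def2-SVP and stay the same at both levels; by reaction energy is meant the difference between the separate, relaxed molecules of the two sides.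

This step's reaction energy reads -12.9 kcal/mol at B3LYP/def2-SVP and -23.6 kcal/mol at B3LYP-D3(BJ)/def2-SVP: a shift of -10.7 kcal/mol.

Over 40 counted steps of this class, shifts run from -9.8 kcal/mol to -6.5 kcal/mol in eight cases of ten, with a median of -7.9 kcal/mol; this step, one of those counted, lies under that span.

For a further step in this class, take 7.9 kcal/mol off its reaction energy at B3LYP/def2-SVP to estimate the one at B3LYP-D3(BJ)/def2-SVP, with a margin of 1.9 kcal/mol (how far the span above reaches from its median); it is the shift's spread that the margin measures: how near either level comes to the true value is another matter.

This step by the rule: -12.9 kcal/mol less 7.9 kcal/mol comes to -20.8 kcal/mol; at B3LYP-D3(BJ)/def2-SVP the calculation gives -23.6 kcal/mol; the difference, 2.8 kcal/mol, is outside the margin.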